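A: Read the step from its drawing: `C[BH-:9](C)[N+:6](c1ccoc1)=[C:1](C)C>>C[B:9](C)[N:6](c1ccoc1)[CH:1](C)C`. On the left, B9 carries two methyl groups and H9, and it is bonded to N6. N6 carries a furan ring through a ring carbon that has no bond to the ring oxygen, and it has a double bond to C1. C1 carries two methyl groups. The formal charges are negative on B9 and positive on N6.

B: Which atoms change their neighbours on the right?

A: B9 goes from four neighbours to three, and C1 goes from three to four. The former H9 is bonded to C1 there. B9 and C1 are both bonded to N6, so H9 travels from one neighbour of N6 to another. B9-H9 breaks, H9-C1 forms, and C1-N6 drops to a single bond. The drawn formal charges are gone, and both pairs of methyl groups and the furan ring stay where they were. As drawn, from left to right, this step is a hydride shift from boron to carbon in the Lewis adduct of a borane and an imine. The step starts from the Lewis adduct of the borane and the imine, and the B-N bond stays; the saddle point and the path are computed here for that adduct alone, in the gas phase.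

B: Then let us follow H9 along the path. How are energies and bond orders counted here?

A: Unless something else is named, barriers are counted from the minimum at the reactant end of the path and given in electronic energy, in the gas phase, at B3LYP-D3(BJ)/def2-SVP. Bond orders are Wiberg bond orders in the IAO basis and charges are IAO charges.

B: Take H9, which stands between B9 and C1. How far is it from each of them at the start of the stretch, and what energy does that point have?

A: The point at 2% of the stretch of the path in which the bonds change has an electronic energy at B3LYP-D3(BJ)/def2-SVP in the gas phase of 23.4 kcal/mol above the minimum at the reactant end of the path, with 2.10 Å for H9-C1 (bond order 0.04), 1.24 Å for B9-H9 (0.86).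

B: Where does the transition state lie?

A: The transition state comes at 17% of the stretch of the path in which the bonds change. Judged by how far the bond changes have come at the transition state, 15% on average (under 40% early, over 60% late), the transition state is early; the per cent of the stretch says where it lies on the way, which is another measure.

B: How high is that saddle point?

A: The calculation gives a barrier of 24.1 kcal/mol at B3LYP-D3(BJ)/def2-SVP in the gas phase, in electronic energy, above the minimum at the reactant end of the path. Beside it stands a barrier of 25.4 kcal/mol at ωB97M-V/def2-TZVP//B3LYP-D3(BJ)/def2-SVP in the gas phase, in electronic energy, above the minimum at the reactant end of the path. The path has a single stage.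

B: Further along the stretch, what are the lengths and bond orders of H9-C1 and B9-H9?

A: The point at 97% of the stretch of the path in which the bonds change has an electronic energy at B3LYP-D3(BJ)/def2-SVP in the gas phase of 2.2 kcal/mol below the minimum at the reactant end of the path, with 1.12 Å for H9-C1 (bond order 0.87), 2.00 Å for B9-H9 (0.04). The path goes on beyond the point at 97% of that stretch: the energy there is still 30.3 kcal/mol above the minimum at the product end of the path. The step has a reaction energy of -32.5 kcal/mol at B3LYP-D3(BJ)/def2-SVP in the gas phase, in electronic energy, between the minima at the two ends of the path.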